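Look at the step as drawn, because everything today starts from it: `COC(=O)C[N:1]=[N+:6]=[N-:5].c1ccc([N:3]=[C:7]=[S:4])cc1>>COC(=O)C[n:1]1[n:6][n:5]/[c:7](=[N:3]\c2ccccc2)[s:4]1`. What sits on the atoms that react? In the azide, N1 carries a methylene group, and that methylene carries the ester group. In the isothiocyanate, C7 stands between S4 and N3, and N3 carries the phenyl ring. Which bonds must change? N1-S4 forms and N5-C7 forms, two new bonds, and S4-C7 and N1-N6 each drop to a single bond. The product is drawn with a ring of five atoms: N1, N6, N5, C7 and S4.

As drawn, from left to right, this step is a 1,3-dipolar cycloaddition of an organic azide to an isothiocyanate. This way round at the carbon-sulfur double bond is one of several ways in which these two partners could add: at either double bond of the isothiocyanate group, and either way round at each; calculation alone does not settle which way such partners take in an experiment.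

Now you have one saddle point on this path. How high is it? And how many numbers can you rightly call its barrier? You need a convention before you can quote anything. Unless something else is named, barriers are counted from the separated molecules and given in electronic energy, in the gas phase, at ωB97M-V/def2-TZVP//B3LYP-D3(BJ)/def2-SVP. In the calculation, the step then has a 34.2 kcal/mol barrier above the separated molecules, in electronic energy at ωB97M-V/def2-TZVP//B3LYP-D3(BJ)/def2-SVP in the gas phase.

What happens when you change the kind of energy? With zero-point energy included, the same saddle point has a 34.5 kcal/mol barrier above the separated molecules, in electronic energy with zero-point energy at ωB97M-V/def2-TZVP//B3LYP-D3(BJ)/def2-SVP in the gas phase. Turn to enthalpy, and you find a 34.1 kcal/mol barrier above the separated molecules, in enthalpy at ωB97M-V/def2-TZVP//B3LYP-D3(BJ)/def2-SVP in the gas phase. Free energy comes next, and here you meet a 47.8 kcal/mol barrier above the separated molecules, in free energy (harmonic, 1 atm) at ωB97M-V/def2-TZVP//B3LYP-D3(BJ)/def2-SVP in the gas phase. Treat the low modes after Grimme, and the calculation has a 48.8 kcal/mol barrier above the separated molecules, in free energy (low modes after Grimme, 1 atm) at ωB97M-V/def2-TZVP//B3LYP-D3(BJ)/def2-SVP in the gas phase.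

One choice remains. The standard state of a free energy for dissolved species is the fixed concentration at which each species is taken to be present, and the number belongs to that choice. Switch the standard state, and the harmonic treatment brings a 45.9 kcal/mol barrier above the separated molecules, in free energy (harmonic, 1 M) at ωB97M-V/def2-TZVP//B3LYP-D3(BJ)/def2-SVP in the gas phase. Keep the low modes after Grimme through the same switch, and you reach a 46.9 kcal/mol barrier above the separated molecules, in free energy (low modes after Grimme, 1 M) at ωB97M-V/def2-TZVP//B3LYP-D3(BJ)/def2-SVP in the gas phase.

What about the level of theory? Hold the geometries still and change only the method of the energy. The barrier in electronic energy above the separated molecules in the gas phase, always with the saddle point and the minima on both sides as optimised at B3LYP-D3(BJ)/def2-SVP, comes to 27.9 kcal/mol at B3LYP-D3(BJ)/def2-SVP, 32.2 kcal/mol at B3LYP-D3(BJ)/def2-TZVP, 27.7 kcal/mol at PBE0-D3(BJ)/def2-SVP, 37.9 kcal/mol at ωB97X-D/def2-TZVP and 34.2 kcal/mol at ωB97M-V/def2-TZVP. Now take the levels one at a time against the level of the geometry. Set against B3LYP-D3(BJ)/def2-SVP, B3LYP-D3(BJ)/def2-TZVP//B3LYP-D3(BJ)/def2-SVP raises the barrier, counted from the separated molecules, by 4.3 kcal/mol; both barriers are in electronic energy in the gas phase. Next, set against B3LYP-D3(BJ)/def2-SVP, PBE0-D3(BJ)/def2-SVP//B3LYP-D3(BJ)/def2-SVP moves the barrier, counted from the separated molecules, by 0.2 kcal/mol: the two values count as about the same; both barriers are in electronic energy in the gas phase. Then, set against B3LYP-D3(BJ)/def2-SVP, ωB97X-D/def2-TZVP//B3LYP-D3(BJ)/def2-SVP raises the barrier, counted from the separated molecules, by 10.0 kcal/mol; both barriers are in electronic energy in the gas phase.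

And where does the step lead? The path has a reaction energy that comes to 8.2 kcal/mol between the minima at the two ends of the path, in electronic energy at B3LYP-D3(BJ)/def2-SVP in the gas phase. It also has a reaction energy that comes to 2.7 kcal/mol between the minima at the two ends of the path, in electronic energy at ωB97M-V/def2-TZVP//B3LYP-D3(BJ)/def2-SVP in the gas phase.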